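Which bonds have to be made and broken in `C/[N+:9]([CH2-:1])=[CH:6]/c1ccc(F)cc1.FC(F)(F)[CH:8]=[CH2:5]>>C[N:9]1[CH2:1][C@H:8](C(F)(F)F)[CH2:5][C@@H:6]1c1ccc(F)cc1`? The step drawn here, read from left to right, is a 1,3-dipolar cycloaddition of an azomethine ylide to an alkene. On the left stands the azomethine ylide `C/[N+:9]([CH2-:1])=[CH:6]/c1ccc(F)cc1`. Its middle atom N9 carries a methyl group and a formal positive charge. N9 is joined to C1, a methylene end with a formal negative charge, and by a double bond to C6, a carbon bearing one hydrogen and a para-fluorophenyl group. Its partner is the alkene `FC(F)(F)[CH:8]=[CH2:5]`, a molecule of three carbons: C5 is a methylene end, and C8, joined to it by a double bond, bears one hydrogen and the trifluoromethyl group. On the right stands `C[N:9]1[CH2:1][C@H:8](C(F)(F)F)[CH2:5][C@@H:6]1c1ccc(F)cc1`, a neutral saturated ring of five atoms with one nitrogen, running N9, C1, C8, C5, C6 and back to N9. Two new bonds link the two molecules: C6-C5 forms between the aryl-bearing carbon of the ylide and the methylene end of the alkene, and C1-C8 forms between the methylene end of the ylide and the carbon bearing the trifluoromethyl group. No bond is broken outright as drawn: C6-N9 drops to a single bond, and C5-C8 drops to a single bond. The formal charges on N9 and C1 are absent on the product side. C5 stands in the ring as a methylene between the two substituted carbons, C6 and C8, and both of these are drawn as stereocentres with a defined configuration. By reaction energy is meant the difference between the separate, relaxed molecules of the two sides; the geometries come from B3LYP-D3(BJ)/def2-SVP and stay the same at both levels; the comparison is of electronic energies in the gas phase. From M06-2X/def2-TZVP to ωB97M-V/def2-TZVP this step's reaction energy goes from -71.4 kcal/mol to -76.7 kcal/mol, a shift of -5.3 kcal/mol. In this class, with 449 steps counted, shifts run from -5.3 kcal/mol to -3.6 kcal/mol in eight cases of ten, with a median of -4.5 kcal/mol; this step, one of those counted, lies at the lower end of that span. On a further step of the class, its reaction energy at M06-2X/def2-TZVP less 4.5 kcal/mol stands for the one at ωB97M-V/def2-TZVP, give or take 0.9 kcal/mol, as far as that span reaches from the median; the margin tells how well the one level can stand in for the other in this class, not how accurate either is. For this step the rule yields -71.4 kcal/mol less 4.5 kcal/mol, that is -75.9 kcal/mol, where ωB97M-V/def2-TZVP gives -76.7 kcal/mol, 0.8 kcal/mol away, inside the margin.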